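`c1ccc([CH:4]=[N+:1]=[N-:8])cc1.N#CC[C:5]#[CH:9]>>N#CC[C:5]1=[CH:9][C@H:4](c2ccccc2)[N:1]=[N:8]1`

`O=S(=O)(c1ccccc1)[CH:4]=[N+:1]=[N-:8].N#CC[C:5]#[CH:9]>>N#CC[C:5]1=[CH:9][C@@H:4](S(=O)(=O)c2ccccc2)[N:1]=[N:8]1`

As drawn, from left to right, either reaction is a 1,3-dipolar cycloaddition of a diazo compound to an alkyne.

The phenyl member and the phenylsulfonyl member differ in one thing only: the group on C4. In the phenyl member, a carbon of the benzene ring is bonded straight to C4. In the phenylsulfonyl member, a sulfur atom is bonded to C4, and that sulfur carries two oxygens and the benzene ring. Everything else is shared, so the rest of these notes covers both reactions.

The diazo unit runs C4, N1, N8, with the formal plus charge on N1 and the formal minus charge on N8. C4 also carries one hydrogen. The partner is a terminal alkyne: C9 carries a hydrogen, and C5 carries a methylene group that ends in a cyano group.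

Two bonds form, C4-C9 and N8-C5. So the carbon end of the diazo unit goes to the hydrogen-bearing alkyne carbon, and the terminal nitrogen goes to the substituted one. No bond is drawn as breaking outright. C4-N1 drops to a single bond, and C9-C5, triple in the alkyne, is drawn double in the product.

Position of the swap: C4 is itself one end of the new bond C4-C9, so the group sits directly on a bond-forming atom, one bond away from C9.

Each product is a neutral five-membered ring of C5, C9, C4, N1 and N8, with N1 and N8 joined by a double bond. In it, C4 carries its hydrogen and its group, and is drawn with a defined configuration.

The zero of both barriers is the separated molecules; a gap is called only where it is larger than 1.0 kcal/mol; the barriers are given in electronic energy, all of them at B3LYP-D3(BJ)/def2-SVP; each structure is the one optimised in the gas phase, with the solvent model added by a single-point calculation. In the gas phase, the phenyl member has a barrier of 10.8 kcal/mol and the phenylsulfonyl member one of 8.6 kcal/mol: the two lie 2.2 kcal/mol apart, and the phenylsulfonyl member has the lower barrier. The barriers in a conductor-like polarizable continuum model of toluene are 11.7 kcal/mol for the phenyl member and 10.5 kcal/mol for the phenylsulfonyl member: the two lie 1.2 kcal/mol apart, and the phenylsulfonyl member has the lower barrier. The phenyl member's barrier moves by +0.9 kcal/mol from the gas phase to the conductor-like model of toluene, the phenylsulfonyl member's by +1.9 kcal/mol; taken as the phenylsulfonyl member's barrier less the phenyl member's, the gap is -2.2 kcal/mol in the gas phase and -1.2 kcal/mol in the conductor-like model of toluene, a move of 1.0 kcal/mol. Over 326 counted pairs, made of 312 reactions of this class, the same change of medium moves a barrier by 0.9 kcal/mol in the median and a pair's gap by 0.3 kcal/mol, sizes without sign; eight of ten gaps move by 0.7 kcal/mol or less; the order that is called in the gas phase, in 225 pairs, stands in the conductor-like model of toluene in 211, is turned round in none and is too close to call in 14; this pair is among those counted. Where a further pair of the class comes in, the gap in the gas phase stands for the gap in the conductor-like model of toluene, give or take 0.7 kcal/mol in eight cases of ten; a barrier by itself moves by 0.9 kcal/mol in the median, at least twice as far as a gap (0.3 kcal/mol); none of these numbers says how accurate the continuum model is. This pair's gap moves by 1.0 kcal/mol, beyond the allowance of 0.7 kcal/mol; the order of the two holds, with the phenylsulfonyl member the lower in the gas phase as in the conductor-like model of toluene.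

How often such an estimate holds was counted on some computed cases of the class; for further cases it may hold less often.

On the same geometries the more reliable ωB97M-V/def2-TZVP gives gas-phase barriers of 14.2 kcal/mol for the phenyl member and 15.2 kcal/mol for the phenylsulfonyl member. By those values the two barriers are too close to rank. In toluene, by the same solvent shifts as above, they become 15.1 kcal/mol for the phenyl member and 17.1 kcal/mol for the phenylsulfonyl member, so there the phenyl member has the lower barrier, the reverse of the order found above.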